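The bonds to be made and broken can be read off the labels in `[N-:2]=[N+:3]=[O:6].CCC/[CH:7]=[CH:5]/C>>CCC[C@@H:7]1[N:2]=[N:3][O:6][C@H:5]1C`. As drawn, from left to right, this step is a 1,3-dipolar cycloaddition of nitrous oxide to an alkene. On the left stand two molecules: nitrous oxide, an open chain of N2, N3 and O6, drawn with a negative charge on N2 and a positive charge on N3, and a trans alkene of six carbons. In the alkene, C5 carries a methyl group and one hydrogen, and C7 carries a propyl group and one hydrogen. The new bonds are O6-C5 and N2-C7. No atom leaves its partner: O6-N3 drops to a single bond, and C5-C7 drops to a single bond. On the right stands one uncharged molecule with a five-membered ring, running N2, N3, O6, C5, C7 and back to N2, with a double bond between the two nitrogens. C5 and C7 are stereocentres there, each drawn with a defined configuration. The comparison is of electronic energies in the gas phase; a reaction energy is the difference between the separate, relaxed molecules of the two sides; the two levels differ in how the energy is computed, not in the structures: the geometries are those of B3LYP-D3(BJ)/def2-SVP. This step's reaction energy is -5.4 kcal/mol at B3LYP/def2-SVP and -9.6 kcal/mol at B3LYP-D3(BJ)/def2-SVP, a shift of -4.2 kcal/mol. In this class, with 284 steps counted, the median shift is -5.0 kcal/mol and eight of ten fall between -6.1 kcal/mol and -4.0 kcal/mol; this step is among those counted and lies inside that span. With a further step of this class in hand, the estimate of the reaction energy at B3LYP-D3(BJ)/def2-SVP is the value at B3LYP/def2-SVP less 5.0 kcal/mol, allowing 1.1 kcal/mol (how far that span reaches from its median); the margin tells how well the one level can stand in for the other in this class, not how accurate either is. This step by the rule: -5.4 kcal/mol less 5.0 kcal/mol comes to -10.4 kcal/mol; at B3LYP-D3(BJ)/def2-SVP the calculation gives -9.6 kcal/mol, 0.8 kcal/mol away, inside the margin; if the 5.0 kcal/mol is left out, the gap comes to 4.2 kcal/mol.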